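`C[N+:2](C)([O-:3])[CH2:4]/[CH:8]=[CH:7]/c1ccc(C#N)cc1>>C[N:2](C)[O:3][C@@H:7](c1ccc(C#N)cc1)[CH:8]=[CH2:4]`

`C[N+:2](C)([O-:3])[CH2:4]/[CH:8]=[CH:7]/c1cccc(F)c1>>C[N:2](C)[O:3][C@@H:7](c1cccc(F)c1)[CH:8]=[CH2:4]`

One class holds both reactions shown: taken from left to right as drawn, either one is a [2,3]-Meisenheimer rearrangement of an allylic amine oxide.

Both reactions have the same reacting chain, and the atom labels mean the same in each. On the left-hand side of the 4-cyanophenyl member and of the 3-fluorophenyl member stands one neutral molecule with separated formal charges: N2 carries a plus charge and two methyl groups, O3 is bonded to N2 and carries a minus charge, and C4 is a methylene carbon linking N2 to C8. C8 is joined by a double bond to C7, and C7 bears a benzene ring. The right-hand side of each member is again one molecule, now with no formal charges. In it O3 links N2 to C7, C4 is a methylene end, and C7 is a stereocentre. The new bond is C7-O3, and C4-N2 breaks. In the carbon chain, C7-C8 drops to a single bond and C8-C4 rises to a double bond. The one group that is changed is the substituted phenyl ring. It stands on C7 on both sides, on an atom whose bonds change. Its substituent stands further off, on the ring: in the 4-cyanophenyl member a cyano group occupies the ring carbon opposite the one attached to C7, and in the 3-fluorophenyl member a fluorine atom occupies a ring carbon with one ring carbon between it and that attachment point.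

The structures of reactants and products were optimised once, at B3LYP-D3(BJ)/def2-SVP, and both levels use them; right-hand side less left-hand side, taken between the reactant and the product, each at its lowest located minimum: that is either member's reaction energy; reaction energies are ranked with their signs, the more negative being the lower, and not ranked at 1.0 kcal/mol or less apart; the four reaction energies are electronic energies, computed for the gas phase.

At M06-2X/def2-TZVP, -8.1 kcal/mol is computed as the reaction energy of the 4-cyanophenyl member, -9.8 kcal/mol as that of the 3-fluorophenyl member, so that the 3-fluorophenyl member lies 1.7 kcal/mol lower.

For the reaction energy at ωB97M-V/def2-TZVP the calculation returns -9.8 kcal/mol for the 4-cyanophenyl member and -11.4 kcal/mol for the 3-fluorophenyl member: the 3-fluorophenyl member is lower in reaction energy by 1.6 kcal/mol.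

The 3-fluorophenyl member's reaction energy less the 4-cyanophenyl member's equals the energy of an exchange on paper, in which the 3-fluorophenyl member's reaction runs forwards and the 4-cyanophenyl member's backwards.

Between M06-2X/def2-TZVP and ωB97M-V/def2-TZVP the shifts in reaction energy are -1.7 kcal/mol for the 4-cyanophenyl member, -1.6 kcal/mol for the 3-fluorophenyl member; that takes the difference from -1.7 kcal/mol to -1.6 kcal/mol: a change of 0.1 kcal/mol.

From 31 reactions of this class 40 pairs were formed and counted: one reaction energy shifts by 1.6 kcal/mol and a pair's difference by 0.3 kcal/mol (median sizes); in eight pairs out of ten the difference changes by 0.5 kcal/mol at most; ranking is possible at M06-2X/def2-TZVP for 25 pairs: at ωB97M-V/def2-TZVP the ranking comes out the same in 21, opposite in none, too close to call in 4; that count includes this pair.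

If a further pair from the class is to be judged, estimate the difference at ωB97M-V/def2-TZVP by the one at M06-2X/def2-TZVP; eight times out of ten the two lie within 0.5 kcal/mol; of the 25 ranked pairs the ranking survives in 21; one reaction energy alone shifts by 1.6 kcal/mol in the median, at least double the 0.3 kcal/mol of a difference; whether either level is right in itself, these counts do not say.

In this pair the difference changes by 0.1 kcal/mol, within the rule's 0.5 kcal/mol; at M06-2X/def2-TZVP as at ωB97M-V/def2-TZVP, the lower reaction energy belongs to the 3-fluorophenyl member.

How often such an estimate holds was counted on some computed cases of the class; for further cases it may hold less often.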